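The forecaster saw the structures, the bonds that change, the level and the medium. It saw no number of the calculation. I start where it started, with the drawing: `C/[CH:2]=[CH:6]/[CH:7]=[CH2:5].Fc1cc(F)cc([CH:4]=[O:1])c1>>C[C@@H:2]1[CH:6]=[CH:7][CH2:5][C@@H:4](c2cc(F)cc(F)c2)[O:1]1`. As drawn, from left to right, this step is a hetero-Diels-Alder reaction of a diene with a heterodienophile. Partner A is `[CH2:5]=[CH:7]/[CH:6]=[CH:2]/C`, which bears C2, C5, C6 and C7, and partner B is `[O:1]=[CH:4]c1cc(F)cc(F)c1`, which bears O1 and C4.

I read the labels one by one. C2 bears the methyl group and is doubly bonded to C6. C6 is joined to C7. C7 is doubly bonded to C5, the methylene end. C4 is the carbonyl carbon and O1 is its oxygen. C4 carries a benzene ring with two fluorines. Two bonds form: C5-C4 and C2-O1. I trace the new ring: O1, C2, C6, C7, C5, C4. That makes six atoms. C7-C6 rises to a double bond. C5-C7 and C6-C2 drop to single bonds. C4-O1 drops to a single bond too.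

Now the forecaster's reasoning. The forecaster judged a plain carbonyl group without acid to be a poor dienophile. It expected the fluorines to shave off only a little of the barrier. The forecaster reasoned that the methyl group on C2 pushed nucleophilic character to the far terminus, C5. It reasoned that the two fluorines drained charge from C4. It expected C5 to reach for C4. It expected the carbon-oxygen bond to close once charge had begun to gather on the oxygen. It expected the carbon-carbon distance to be the shorter of the two. The forecaster pictured a transition state central in character.

Now I open the calculation. I take the geometry and leave the energies for the end. The saddle point carries a single imaginary frequency of 502i cm-1. The path has a single stage. The reacting atoms form a ring of six atoms, and the transition state is exo.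

One new bond at a time. The optimised structure has C5-C4 measuring 2.08 Å at the transition state. The forecast of 2.10 Å for C5-C4 proved 0.02 Å too long, which counts as a hit. Next I look at the other new bond, with C2-O1 measuring 1.99 Å. The forecast of 2.30 Å for C2-O1 proved 0.31 Å too long. The guess that the carbon-carbon distance would be the shorter of the two did not hold. The finished ring has C5-C4 measuring 1.54 Å at the product end of the path and C2-O1 measuring 1.42 Å.

Distances alone leave me short of a scale for bonding. I fix one now. By bond order is meant the Wiberg bond order in the IAO basis, by charge the IAO charge, at B3LYP-D3(BJ)/def2-SVP. The bond order of C5-C4 at the transition state, 0.46, is larger than that of C2-O1, 0.37. Inside the diene frame I find a C7-C6 bond order of 1.46 at the transition state, a C5-C7 bond order of 1.40 and a C6-C2 bond order of 1.39. The carbonyl side has a C4-O1 bond order of 1.41.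

Next I want progress along each bond. C5-C4 has made 47% of its change in bond order. C2-O1 has made 39% of its change in bond order. On average the two forming bonds stand at 43% of their change in bond order. The pair shows a synchronicity of 0.91 at the transition state. Of the stretching of the two forming bonds in the imaginary mode, C5-C4 makes up 61%. Where does that put the saddle point on the path? The blind forecast that the transition state would be central holds: this is a central transition state.

Energies remain, and I fix the convention before any of them. Unless something else is named, barriers are counted from the separated molecules and given in enthalpy, in the gas phase, at PBE0-D3(BJ)/def2-TZVP//B3LYP-D3(BJ)/def2-SVP. The overall step comes with a -23.4 kcal/mol reaction energy in enthalpy between the separate, relaxed molecules of the two sides at PBE0-D3(BJ)/def2-TZVP//B3LYP-D3(BJ)/def2-SVP in the gas phase.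

What does the saddle point cost, piece by piece? The 27.7 kcal/mol of electronic energy to distort partner A, the 12.9 kcal/mol of electronic energy to distort partner B and the electronic interaction energy of -22.8 kcal/mol between them add up to the barrier of 17.8 kcal/mol in electronic energy above the separated molecules at B3LYP-D3(BJ)/def2-SVP in the gas phase. I check the medium next. Going from the gas phase to a conductor-like polarizable continuum model of toluene at B3LYP-D3(BJ)/def2-SVP, in electronic energy, moves the barrier, counted from the separated molecules, by 0.5 kcal/mol: the two values count as about the same. Going from the gas phase to a conductor-like polarizable continuum model of acetonitrile at B3LYP-D3(BJ)/def2-SVP, in electronic energy, moves the barrier, counted from the separated molecules, by 1.0 kcal/mol: the two values count as about the same.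

I finish with the height of the climb, method by method. Keeping the structures of the saddle point and of the minima on both sides as B3LYP-D3(BJ)/def2-SVP gave them, the barrier in enthalpy above the separated molecules in the gas phase is 18.8 kcal/mol at B3LYP-D3(BJ)/def2-SVP, 27.0 kcal/mol at B3LYP/6-31G(d), 21.8 kcal/mol at M06-2X/6-311+G(d,p), 22.0 kcal/mol at ωB97X-D/def2-SVP and 18.9 kcal/mol at PBE0-D3(BJ)/def2-TZVP. The blind forecast of 30.0 kcal/mol for the barrier in enthalpy above the separated molecules at PBE0-D3(BJ)/def2-TZVP//B3LYP-D3(BJ)/def2-SVP in the gas phase proved 11.1 kcal/mol too high.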